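`CCCc1cccc(-[n:9]2[n:2][n:6][c:5](C)[n:4]2)c1`

The tetrazole ring of the reactant carries two groups, and both sit on reacting atoms: N9 bears a phenyl ring with a propyl group meta to the point of attachment, and C5 bears a methyl group. N2, N6 and N4 carry no substituent. The ring holds five atoms, four nitrogens and one carbon, linked in the sequence N9, N2, N6, C5, N4, and N4 is bonded to N9 as well. Each of the two unsubstituted neighbours N2 and N6 is joined to one substituted atom: N2 to N9, N6 to C5. N4 stands between the same two substituted atoms, C5 and N9. With its labels the reactant reads `CCCc1cccc(-[n:9]2[n:2][n:6][c:5](C)[n:4]2)c1`, and the step as drawn is `CCCc1cccc(-[n:9]2[n:2][n:6][c:5](C)[n:4]2)c1>>CCCc1cccc([N-:9][N+:4]#[C:5]C)c1.[N:2]#[N:6]`. As drawn, from left to right, this step is a loss of dinitrogen from a 2,5-disubstituted tetrazole to a nitrile imine.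

The labels on the two sides sort the ring atoms into two fragments. N2 and N6 leave as the dinitrogen molecule `[N:2]#[N:6]`. N9, N4 and C5 stay in one chain, `CCCc1cccc([N-:9][N+:4]#[C:5]C)c1`, which runs from the phenyl ring through N9, N4 and C5 to the methyl group. Two bonds break, C5-N6 and N9-N2, and these are the two ring bonds that tie the N2 and N6 pair to the remaining atoms. One of them sits at the carbon that bears the methyl group, the other at the nitrogen that bears the phenyl ring. No bond forms between atoms that were unconnected in the reactant. N2-N6 is already a ring bond and is drawn as a triple bond in the dinitrogen molecule. C5-N4 is also a ring bond already, and it is drawn as a triple bond in the chain. There N4 has a formal positive charge and N9 a formal negative charge, while the reactant is drawn with no formal charges. C5 keeps its methyl group and N9 keeps its phenyl ring, and the propyl group stays as it is drawn on the reactant side. One molecule thus gives two.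

How far a bond has come means the share that it has made of its change in Wiberg bond order between the path's two ends; energies are electronic, at B3LYP-D3(BJ)/def2-SVP, in the gas phase, counted from the minimum at the reactant end of the path. 39.5 kcal/mol up to the saddle point, +18.7 kcal/mol from end to end of the path. At the saddle point C5-N6 measures 1.78 Å (bond order 0.53) and N9-N2 measures 2.19 Å (bond order 0.31). 68%: so far, on the mean, the two breaking bonds have come at the saddle point; over 215 steps of the class, computed alike, the median is 68%, and the middle eight tenths run from 67% to 70%: this step lies at that median. Cut in two at their median reaction energy, +18.9 kcal/mol, these steps stand so: the less uphill half has its saddle points at a median of 68%, the other half at 68%: within a point of each other: in this class the two halves do not part; this step is of the less uphill half. Three classes, computed alike and ordered by their median reaction energies, each with that median and, behind it, the median of how far the bonds have come at its saddle points: 205 steps of the kind a Curtius rearrangement: -47.6 kcal/mol, 34%; 111 steps of the kind a Chapman rearrangement: -18.7 kcal/mol, 46%; this step's own class, 215 steps: +18.9 kcal/mol, 68%. A next step of this step's class has 2 points to allow for around the class's median: eight of ten or more of its steps keep within that. At the more reliable ωB97M-V/def2-TZVP the median reaction energy for the Curtius rearrangement would be about -56 kcal/mol in place of -47.6 kcal/mol.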